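Look at the two molecules before you think about any energy. The diene `Cl/[CH:8]=[CH:7]/[CH:4]=[CH2:6]` carries a chlorine on C8, one end of its four-carbon chain, while the other end, C6, is a plain methylene. The alkene `O=C(C(F)(F)F)[CH:9]=[CH2:2]` has a ketone group on C9, with a trifluoromethyl group on the far side of that ketone, and C2 is again a plain methylene. What has to happen? C6-C2 forms and C8-C9 forms, which closes a six-membered carbocycle, `O=C([C@H:9]1[CH2:2][CH2:6][CH:4]=[CH:7][C@@H:8]1Cl)C(F)(F)F`. In that product C4-C7 rises to a double bond, while C4-C6, C7-C8 and C2-C9 drop to single bonds. The chlorine and the ketone group end up on neighbouring ring carbons, C8 and C9. The calculation locates an exo saddle point with the diene s-cis and the reacting atoms in a ring of six.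

Now the question of the hour: how high is the barrier? You will see that one saddle point answers with several numbers. A convention comes before any of them: what follows is electronic energy at ωB97M-V/def2-TZVP on geometries from B3LYP-D3(BJ)/def2-SVP in the gas phase wherever nothing else is named, with each barrier counted from the separated molecules. In that convention the computed climb is a 14.8 kcal/mol barrier in electronic energy above the separated molecules at ωB97M-V/def2-TZVP//B3LYP-D3(BJ)/def2-SVP in the gas phase.

What does the kind of energy do to this value? Take the kinds in turn. With the vibrational ground level included, the calculation gives a 16.8 kcal/mol barrier in electronic energy with zero-point energy above the separated molecules at ωB97M-V/def2-TZVP//B3LYP-D3(BJ)/def2-SVP in the gas phase. Next in line stands a 15.9 kcal/mol barrier in enthalpy above the separated molecules at ωB97M-V/def2-TZVP//B3LYP-D3(BJ)/def2-SVP in the gas phase. For the next kind the model yields a 30.5 kcal/mol barrier in free energy (harmonic, 1 atm) above the separated molecules at ωB97M-V/def2-TZVP//B3LYP-D3(BJ)/def2-SVP in the gas phase. The free energy of activation is the difference in free energy between the saddle point and the chosen starting state, and it is the quantity that enters the rate expression of transition state theory. Does the handling of the soft vibrations matter? Treated the other way, they lead to a 31.1 kcal/mol barrier in free energy (low modes after Grimme, 1 atm) above the separated molecules at ωB97M-V/def2-TZVP//B3LYP-D3(BJ)/def2-SVP in the gas phase. And the standard state? With the harmonic treatment kept, the other standard state brings a 28.6 kcal/mol barrier in free energy (harmonic, 1 M) above the separated molecules at ωB97M-V/def2-TZVP//B3LYP-D3(BJ)/def2-SVP in the gas phase.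

One choice remains: from where do you count? The two molecules can meet ahead of the saddle point, and you may move your starting point there. Counted so, the same saddle point shows a 15.8 kcal/mol barrier in electronic energy above the complex of the two partners at ωB97M-V/def2-TZVP//B3LYP-D3(BJ)/def2-SVP in the gas phase.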